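`[H]/N=[C:8](\[CH:1]=[CH2:4])[CH:2](ON)[CH3:6]`

I start with the bonds. C4-H6 forms. C6-H6 breaks. C8-C2 breaks. That is the core of it, and I take it from the labelled reaction `[H]/N=[C:8](\[CH:1]=[CH2:4])[CH:2](ON)[CH3:6]>>N=[C:8]=[CH:1][CH3:4].NO[CH:2]=[CH2:6]`.

Now the skeleton of `[H]/N=[C:8](\[CH:1]=[CH2:4])[CH:2](ON)[CH3:6]`. C8 is the imine carbon. It carries the vinyl group, C1 joined to C8 and C4 at the open end. It also carries C2, which holds the aminooxy group and the methyl carbon C6. H6 sits on C6. I count the atoms that take part: C4, C1, C8, C2, C6, H6. Six atoms, so the reacting atoms close a ring of six at the transition state.

The rest is bookkeeping. C2-C6 rises to a double bond. C1-C8 rises to a double bond. C1-C4 drops to a single bond. The molecule splits into two products. One is `[CH3:4][CH:1]=[C:8]=N`, which holds C8, C1, C4 and the migrated H6. The other is `[CH2:6]=[CH:2]ON`, which holds C2 and C6 and keeps the aminooxy group.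

What is open? How high is the barrier? Where on the path does the transition state lie? Where do the three bonds stand when I stop on the way up, and where do they stand at the top? Does the path run in one go?

I need conventions before any number. For the energies: unless something else is named, an energy here is an electronic energy at B3LYP-D3(BJ)/def2-SVP in the gas phase, and a barrier is counted from the minimum at the reactant end of the path. For the bonds: by bond order is meant the Wiberg bond order in the IAO basis.

I walk from the reactant end. My stop on the climb is for three things: the gap from H6 to C4, the grip of C6 on H6, and the carbon-carbon link between the two halves. The calculation gives that at 24% of the stretch of the path in which the bonds change the electronic energy at B3LYP-D3(BJ)/def2-SVP in the gas phase is 40.0 kcal/mol above the minimum at the reactant end of the path, with C4-H6 at 1.85 Å (bond order 0.07), C6-H6 at 1.10 Å (0.89), C8-C2 at 1.92 Å (0.73).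

Next I look at the hydrogen itself. It has two carbon partners, C6 and C4. I want both distances side by side, and the link between the halves beside them. I go on to the top of the profile, where at 59% of that stretch the energy is 64.3 kcal/mol, with C4-H6 at 1.37 Å (bond order 0.48), C6-H6 at 1.40 Å (0.45), C8-C2 at 2.19 Å (0.34).

Where is the saddle point? The calculation gives that the transition state lies at 59% of the stretch of the path in which the bonds change. On its character, judged by how far the bond changes have come, the transition state is central.

When does each bond reach its midpoint? For the hydrogen on its way in, C4-H6 is half changed at 58% of the stretch of the path in which the bonds change. For the hydrogen on its way out, C6-H6 is half changed at 58% of that stretch. For the carbon-carbon link, C8-C2 is half changed at 50% of that stretch.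

Is there a pause anywhere on the way? By the calculation, the path has a single stage.

Now the height. The calculation puts on this path a barrier of 64.3 kcal/mol in electronic energy above the minimum at the reactant end of the path at B3LYP-D3(BJ)/def2-SVP in the gas phase. With single-point energies on the same geometries it gives a barrier of 70.9 kcal/mol in electronic energy above the minimum at the reactant end of the path at ωB97M-V/def2-TZVP//B3LYP-D3(BJ)/def2-SVP in the gas phase.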